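`Fc1ccc([N:5]=[N+:8]=[N-:6])cc1.[CH:9]#[CH:7]`

N5 of `Fc1ccc([N:5]=[N+:8]=[N-:6])cc1` carries the para-fluorophenyl ring, N8 stands in the middle of the azide chain and N6 is its free end. Each carbon of `[CH:9]#[CH:7]`, C7 and C9, bears one hydrogen and no other group. The step as drawn is `Fc1ccc([N:5]=[N+:8]=[N-:6])cc1.[CH:9]#[CH:7]>>Fc1ccc(-[n:5]2[n:8][n:6][cH:7][cH:9]2)cc1`. As drawn, from left to right, this step is a 1,3-dipolar cycloaddition of an azide to an alkyne. Two bonds form, N5-C9 and N6-C7. The product `Fc1ccc(-n2ccnn2)cc1` has a five-membered ring of three nitrogens and two carbons, and the fluorinated aryl group stays on one ring nitrogen.

From the structures one would expect the para fluorine to be a weak perturbation of the azide. The forecaster reasoned that acetylene brings no activating group and that no strong electronic bias would arise. The barrier should then rest mostly on the cost of bending the linear azide and the linear alkyne toward the ring geometry. The forecaster expected such an unactivated pair to react sluggishly. The forecaster reasoned that the step would trade two pi bonds for two sigma bonds and that the product ring would gain extra stabilization. The forecaster concluded that the reaction energy would be strongly negative.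

For the numbers that come now, unless something else is named, an energy here is an electronic energy at ωB97M-V/def2-TZVP on geometries from B3LYP-D3(BJ)/def2-SVP in the gas phase and a barrier is counted from the separated molecules. The calculation finds a 19.4 kcal/mol barrier at ωB97M-V/def2-TZVP//B3LYP-D3(BJ)/def2-SVP in the gas phase, in electronic energy, above the separated molecules for this step. The blind forecast of 26.0 kcal/mol for the barrier in electronic energy above the separated molecules at ωB97M-V/def2-TZVP//B3LYP-D3(BJ)/def2-SVP in the gas phase proved 6.6 kcal/mol too high.

The bare electronic energy is the starting point for the other kinds of energy. The zero-point term comes in with a 20.3 kcal/mol barrier at ωB97M-V/def2-TZVP//B3LYP-D3(BJ)/def2-SVP in the gas phase, in electronic energy with zero-point energy, above the separated molecules. Enthalpy then gives a 19.5 kcal/mol barrier at ωB97M-V/def2-TZVP//B3LYP-D3(BJ)/def2-SVP in the gas phase, in enthalpy, above the separated molecules. The free energy of activation is the difference in Gibbs free energy between the saddle point and the separated molecules, the quantity that enters the rate constant. Free energy in its harmonic form gives a 29.8 kcal/mol barrier at ωB97M-V/def2-TZVP//B3LYP-D3(BJ)/def2-SVP in the gas phase, in free energy (harmonic, 1 atm), above the separated molecules. The treatment of the low modes after Grimme yields a 30.4 kcal/mol barrier at ωB97M-V/def2-TZVP//B3LYP-D3(BJ)/def2-SVP in the gas phase, in free energy (low modes after Grimme, 1 atm), above the separated molecules. A change of standard state brings a 28.0 kcal/mol barrier at ωB97M-V/def2-TZVP//B3LYP-D3(BJ)/def2-SVP in the gas phase, in free energy (harmonic, 1 M), above the separated molecules and, with the low modes so treated, a 28.5 kcal/mol barrier at ωB97M-V/def2-TZVP//B3LYP-D3(BJ)/def2-SVP in the gas phase, in free energy (low modes after Grimme, 1 M), above the separated molecules.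

The next comparison keeps the structures and exchanges the method: with the saddle point and the minima on both sides kept as optimised at B3LYP-D3(BJ)/def2-SVP, the barrier in electronic energy above the separated molecules in the gas phase comes to 13.7 kcal/mol at B3LYP-D3(BJ)/def2-SVP, 17.4 kcal/mol at M06-2X/6-31G(d), 13.4 kcal/mol at PBE0-D3(BJ)/def2-SVP and 19.4 kcal/mol at ωB97M-V/def2-TZVP. Set against the level of the geometries, going from B3LYP-D3(BJ)/def2-SVP to M06-2X/6-31G(d)//B3LYP-D3(BJ)/def2-SVP, in electronic energy in the gas phase, raises the barrier, counted from the separated molecules, by 3.7 kcal/mol. The remaining comparison is this: going from B3LYP-D3(BJ)/def2-SVP to PBE0-D3(BJ)/def2-SVP//B3LYP-D3(BJ)/def2-SVP, in electronic energy in the gas phase, moves the barrier, counted from the separated molecules, by 0.3 kcal/mol: the two values count as about the same.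

Continuum solvent enters last. The barrier, counted from the separated molecules, rises by 1.6 kcal/mol on the way from the gas phase into a conductor-like polarizable continuum model of acetonitrile, at B3LYP-D3(BJ)/def2-SVP, in electronic energy. In the second treatment of that solvent, the barrier, counted from the separated molecules, moves by 0.2 kcal/mol on the way from the gas phase into the SMD (solvation model based on density) continuum model of acetonitrile, at B3LYP-D3(BJ)/def2-SVP, in electronic energy: the two values count as about the same. The other solvent comes next, and the barrier, counted from the separated molecules, moves by 1.0 kcal/mol on the way from the gas phase into a conductor-like polarizable continuum model of toluene, at B3LYP-D3(BJ)/def2-SVP, in electronic energy: the two values count as about the same. To close this series, the barrier, counted from the separated molecules, moves by 0.7 kcal/mol on the way from the gas phase into the SMD (solvation model based on density) continuum model of toluene, at B3LYP-D3(BJ)/def2-SVP, in electronic energy: the two values count as about the same.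

The path ends at the product. The step has a -70.1 kcal/mol reaction energy at ωB97M-V/def2-TZVP//B3LYP-D3(BJ)/def2-SVP in the gas phase, in electronic energy, between the minima at the two ends of the path. The calculation shows a -68.8 kcal/mol reaction energy at B3LYP-D3(BJ)/def2-SVP in the gas phase, in electronic energy, between the minima at the two ends of the path. It also gives a -73.0 kcal/mol reaction energy at ωB97M-V/def2-TZVP//B3LYP-D3(BJ)/def2-SVP in the gas phase, in electronic energy, between the separate, relaxed molecules of the two sides. The blind forecast of -60.0 kcal/mol for the reaction energy in electronic energy between the separate, relaxed molecules of the two sides at ωB97M-V/def2-TZVP//B3LYP-D3(BJ)/def2-SVP in the gas phase proved 13.0 kcal/mol too high.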